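Here is the step I am stuck on, `CO/[CH:3]=[CH:6]/[CH:2]=[CH:5]\[CH2:9]OC>>CO[CH2:3]/[CH:6]=[CH:2]\[CH:5]=[CH:9]\OC`: how does H9 get from C9 over to C3, and how high is the climb?

Good question, and we can take it slowly. Start with the bonds that have to be made and broken: H9-C9 breaks and H9-C3 forms. Now read the rest off the drawing. The carbon chain runs C9, C5, C2, C6, C3, and each end carbon carries a methoxy group. On the left, C9 is the saturated carbon, holding H9 and one further hydrogen, while C3 is doubly bonded to C6 and C2 is doubly bonded to C5. On the right, C3 is the saturated carbon, holding the former H9 and one further hydrogen, and the double bonds are C6-C2 and C5-C9. Bond by bond along the chain, C9-C5 rises to a double bond, C5-C2 drops to a single bond, C2-C6 rises to a double bond, and C6-C3 drops to a single bond.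

The step drawn here, read from left to right, is a [1,5]-sigmatropic hydrogen shift. The molecules on the two sides of this step are the same, though atoms have changed places: the step is degenerate.

Three things remain open: where the transition state lies, how high it stands, and how the two changes at H9 relate in time.

Now to the calculation: here the level is B3LYP-D3(BJ)/def2-SVP in the gas phase, energies are told in electronic energy and a barrier is measured from the minimum at the reactant end of the path, save where something else is named. Also, bond orders are Wiberg bond orders in the IAO basis.

Look at H9 and its two partners, C9 and C3: at 24% of the stretch of the path in which the bonds change, the electronic energy at B3LYP-D3(BJ)/def2-SVP in the gas phase is 21.9 kcal/mol above the minimum at the reactant end of the path, with H9-C3 at 1.82 Å (bond order 0.11), H9-C9 at 1.14 Å (0.81).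

Where does the transition state lie? Judged by how far the bond changes have come at the transition state, 50% on average (under 40% early, over 60% late), the transition state is central; the per cent of the stretch says where it lies on the way, which is another measure. Along the path, 50% of the stretch of the path in which the bonds change lies before the transition state.

How high does it stand? The calculation arrives at a barrier of 32.3 kcal/mol at B3LYP-D3(BJ)/def2-SVP in the gas phase, in electronic energy, above the minimum at the reactant end of the path. Beside it stands a barrier of 37.1 kcal/mol at ωB97M-V/def2-TZVP//B3LYP-D3(BJ)/def2-SVP in the gas phase, in electronic energy, above the minimum at the reactant end of the path.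

Do H9-C9 and H9-C3 change together or one after the other? Along the path H9-C9 and H9-C3 change together.

Look again at H9, C3 and C9: at 76% of the stretch of the path in which the bonds change, the electronic energy at B3LYP-D3(BJ)/def2-SVP in the gas phase is 21.9 kcal/mol above the minimum at the reactant end of the path, with H9-C3 at 1.14 Å (bond order 0.81), H9-C9 at 1.82 Å (0.11). From the point at 76% of that stretch the energy has 21.9 kcal/mol yet to fall to the minimum at the product end of the path. The calculation gives a reaction energy of 0.0 kcal/mol at B3LYP-D3(BJ)/def2-SVP in the gas phase, in electronic energy, between the minima at the two ends of the path.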